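How high is the barrier for `O=[C:7]1[CH:9]=[C:5](Oc2ccccc2)[C@@H:4]1Cl>>O=[C:7]=[CH:9]/[C:5](Oc1ccccc1)=[CH:4]/Cl`, and what does its transition state look like?

The forecaster pictured the four-membered ring unzipping into an open chain, with C7 ending as the central carbon of a ketene and C4 as a terminal alkene carbon bearing chlorine. Now let us read the drawing together, atom by atom, because everything else rests on it. On the left, C7 carries the carbonyl oxygen and is bonded to C9 and to C4, which closes a ring of four carbons. C9 carries a hydrogen and is double-bonded to C5. C5 bears the phenoxy group, and C4 bears the chlorine and a hydrogen. Going to the right, C7-C4 breaks. In the drawn product, C7 and C9 are joined by a double bond, C5 and C4 are joined by a double bond, and C9 and C5 are joined by a single bond. The phenoxy group and the chlorine stay on their carbons.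

As drawn, from left to right, this step is an electrocyclic ring opening of a cyclobutenone to a vinylketene.

Next comes the height of the climb, as seen from the structures alone. The forecaster reasoned that the lone pair of the chlorine on C4 would mix with the antibonding orbital of the breaking bond and ease the opening. It expected the phenoxy group on C5 to give the reactant some stabilisation and to offset part of that help. The forecaster concluded that these two effects and the opening of the ring would settle the height of the barrier. For the geometry, the forecaster expected a stretched C7-C4 at the transition state, with the new double bond between C5 and C4 beginning to form. The forecaster judged from that stretch that the transition state would be central.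

Now let us put the calculation beside all this, one item at a time, and you can stop me wherever a step seems unclear.

We begin with the energies. For everything below, energies are given in electronic energy at ωB97M-V/def2-TZVP//B3LYP-D3(BJ)/def2-SVP in the gas phase, unless something else is named, and a barrier is counted from the minimum at the reactant end of the path. The climb is worth seeing at several levels, so here they come in a row. On the geometries optimised at B3LYP-D3(BJ)/def2-SVP, the saddle point's and those of the minima on both sides, the barrier in electronic energy above the minimum at the reactant end of the path in the gas phase comes to 20.9 kcal/mol at B3LYP-D3(BJ)/def2-SVP, 21.7 kcal/mol at B3LYP-D3(BJ)/6-31G(d), 23.7 kcal/mol at PBE0-D3(BJ)/def2-SVP, 22.8 kcal/mol at PBE0-D3(BJ)/def2-TZVP and 24.4 kcal/mol at ωB97M-V/def2-TZVP. The blind forecast of 27.0 kcal/mol for the barrier in electronic energy above the minimum at the reactant end of the path at ωB97M-V/def2-TZVP//B3LYP-D3(BJ)/def2-SVP in the gas phase was 2.6 kcal/mol too high.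

Look next at the far end of the path. The calculation also has a 5.3 kcal/mol reaction energy in electronic energy between the minima at the two ends of the path at ωB97M-V/def2-TZVP//B3LYP-D3(BJ)/def2-SVP in the gas phase.

Does a solvent change the height? Going from the gas phase to the SMD (solvation model based on density) continuum model of toluene at B3LYP-D3(BJ)/def2-SVP, in electronic energy, raises the barrier, counted from the reactant at its lowest located minimum, by 1.8 kcal/mol. Next, going from the gas phase to the SMD (solvation model based on density) continuum model of acetonitrile at B3LYP-D3(BJ)/def2-SVP, in electronic energy, raises the barrier, counted from the reactant at its lowest located minimum, by 2.8 kcal/mol.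

Let us return to the molecule itself and to the one bond that breaks. The optimised structures show a C7-C4 distance of 1.58 Å at the reactant end of the path and a C7-C4 distance of 2.15 Å at the transition state. The forecast of 2.10 Å for C7-C4 was 0.05 Å too short, which counts as a hit.

A length tells us only about the atoms at the two ends of a bond, so we also want a view of the electrons. A word on terms comes here: by bond order is meant the Wiberg bond order in the IAO basis, by charge the IAO charge, at B3LYP-D3(BJ)/def2-SVP. Keep in mind that C7 is the carbon bearing the oxygen and C4 the one bearing the chlorine. The carbonyl carbon C7 has 0.37 e on C7 at the reactant end of the path and 0.41 e on C7 at the transition state. The chlorine-bearing carbon C4 has -0.17 e on C4 at the reactant end of the path and -0.30 e on C4 at the transition state.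

Now follow the bonds along the way. Along the path the bonds change in one stage. The breaking bond shows a bond order of 0.37 for C7-C4 at the transition state. The three bonds around it show a bond order of 1.37 for C7-C9, a bond order of 1.28 for C5-C4 and a bond order of 1.30 for C9-C5. C7-C4 has made 61% of its change in bond order.

Where on the path does that place the saddle point? The blind forecast that the transition state would be central does not hold: the transition state is late.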